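`O=c1o[cH:1][cH:4][cH:2][cH:7]1.CC[C:9](C=O)=[CH2:8]>>CC[C@:9]1(C=O)[C@@H:1]2OC(=O)[C@@H:7]([CH:2]=[CH:4]2)[CH2:8]1`

`O=c1o[cH:1][cH:4][cH:2][cH:7]1.O=C[C:9](Cl)=[CH2:8]>>O=C[C@@:9]1(Cl)[C@@H:1]2OC(=O)[C@@H:7]([CH:2]=[CH:4]2)[CH2:8]1`

The pair shown is made of two reactions of a single class: each time, from left to right as drawn, a Diels-Alder reaction of a 2-pyrone with an alkene.

One swap separates the two: the ethyl member has an ethyl group on C9, and the chloro member has a chlorine atom there. Left-hand side, each time: two separate molecules, the pyrone and an alkene. The pyrone is a ring with a ring oxygen and a carbonyl group on the carbon next to that oxygen. In the pyrone, C1 is the ring carbon bonded to the ring oxygen, and C7 is the ring carbon bonded to the carbonyl carbon. In the alkene, C8 is the methylene end and C9 the carbon that carries the formyl group and the varied group. Right-hand side, each time: one molecule, a bridged bicyclic lactone. It has two new single bonds that the left-hand side lacks, C7-C8 and C1-C9, so C8 and C9 now link C7 and C1. No two atoms bonded on the left are unbonded on the right; what goes is double-bond character. C8-C9 drops to a single bond. C4-C1 and C7-C2 each drop to a single bond, and C2-C4 rises to a double bond. The varied group sits directly on C9, an atom whose bonds change, on both sides: on the left on a carbon of the alkene double bond, on the right on a ring carbon also bonded to C1 and C8.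

One definition serves both members: right-hand side less left-hand side, taken between the separate, relaxed molecules of the two sides; reactants and products keep the structures optimised at B3LYP-D3(BJ)/def2-SVP, at whichever level their energy is computed; lower means further towards the negative; at 1.0 kcal/mol or less apart, two reaction energies are too close to call; only the level changes; the reaction energies stay electronic and in the gas phase.

At B3LYP-D3(BJ)/def2-SVP the reaction energy of the ethyl member is -20.6 kcal/mol and that of the chloro member -23.3 kcal/mol; the two differ by 2.7 kcal/mol, with the chloro member the lower.

The ethyl member's reaction energy at ωB97M-V/def2-TZVP amounts to -26.5 kcal/mol, the chloro member's to -28.2 kcal/mol: the chloro member is lower in reaction energy by 1.7 kcal/mol.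

Run the chloro member's reaction forwards and the ethyl member's backwards, on paper: the energy of that exchange is the chloro member's reaction energy less the ethyl member's.

The step from B3LYP-D3(BJ)/def2-SVP to ωB97M-V/def2-TZVP changes the reaction energy of the ethyl member by -5.9 kcal/mol and that of the chloro member by -4.9 kcal/mol; the difference reads -2.7 kcal/mol at B3LYP-D3(BJ)/def2-SVP and -1.7 kcal/mol at ωB97M-V/def2-TZVP and so changes by 1.0 kcal/mol.

From 123 reactions of this class 168 pairs were formed and counted: by size, reaction energies shift by 5.1 kcal/mol in the median and differences change by 0.6 kcal/mol; eight in ten differences change by no more than 1.3 kcal/mol; of 118 pairs with a lower member at B3LYP-D3(BJ)/def2-SVP, that member is still the lower at ωB97M-V/def2-TZVP in 94, the other one in none, and the call is too close in 24; the pairs counted for the class include this pair.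

For a pair of the class that was not counted, take the difference at ωB97M-V/def2-TZVP to be its value at B3LYP-D3(BJ)/def2-SVP: within 1.3 kcal/mol of that value eight times out of ten; in 94 of the 118 ranked pairs the lower member stays the same; single reaction energies are shifted at least twice as much, 5.1 kcal/mol against 0.6 kcal/mol in the median; the accuracy of either level is not what these counts test.

Held against that rule, this pair's difference changes by 1.0 kcal/mol, within the rule's 1.3 kcal/mol; at B3LYP-D3(BJ)/def2-SVP as at ωB97M-V/def2-TZVP, the lower reaction energy belongs to the chloro member.

How often such an estimate holds was counted on some computed cases of the class; for further cases it may hold less often.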